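What the forecaster could see was the drawing of this step and the list of bonds that change: `C1([C:4](=[CH:1]C(C)(CC=1O)C)[O:7][CH2:9][CH:2]=[CH2:5])[C@H](C1=C(CC(CC1=O)(C)C)O)c1occc1>>OC1=C(C(=O)CC(C)(C)C1)[C@@H](C1=C(CC([C@H:1]([CH2:5][CH:2]=[CH2:9])[C:4]1=[O:7])(C)C)O)c1occc1`. It could see no number of the calculation. In kind, the step is a Claisen rearrangement of an allyl enol ether.

In the reactant, O7 carries the allyl group through C9, and C9 is joined to C2, which is double-bonded to C5. O7 also sits on C4, and C4 is double-bonded to the ring carbon C1. In the product, C5 is bonded to C1, C9 is no longer bonded to O7, and O7 is the oxygen of a ketone at C4. Across the step, C5-C1 forms and C9-O7 breaks. C4-C1 and C5-C2 drop to single bonds, while O7-C4 and C2-C9 rise to double bonds.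

The forecaster reasoned that the reactant was a fairly high-energy tautomer. It reasoned that the step would restore an enolised diketone with strong conjugation, and that this driving force should pull the barrier down. The forecaster also argued that C5 would have to reach a neopentyl-like centre at C1. It thought the ring would lose part of its diene conjugation at the transition state. On balance the forecaster judged these opposing effects and named one figure for the barrier. For the transition state the forecaster pictured carbon-oxygen cleavage ahead of carbon-carbon formation. It expected C9-O7 to be clearly stretched there. It reasoned that the difficult approach to C1 and the driving force would both keep C5-C1 long.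

The neural network potential OrbMol v2 produced both energies and geometries. Barriers count from the path's first minimum, as gas-phase electronic energy. The balance of the whole step is a -27.0 kcal/mol reaction energy, between the two end minima. The calculation gives the step a 24.8 kcal/mol barrier. The blind forecast of 27.0 kcal/mol for the barrier ended up 2.2 kcal/mol too high. A single starting conformer stands behind the barrier.

Now the structure at the transition state. GFN2-xTB supplied the Wiberg bond orders. The allyl carbons carry a C2-C9 bond order of 1.33 at the transition state and a C5-C2 bond order of 1.56. Around C4 the same structure has an O7-C4 bond order of 1.31 and a C4-C1 bond order of 1.42.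

Next comes the bond to oxygen, where the saddle point shows a C9-O7 bond order of 0.51. The reactant has C9-O7 at 1.43 Å in the path's first minimum. The optimised saddle point has C9-O7 measuring 1.83 Å at the saddle point. The forecast of 1.98 Å for C9-O7 proved 0.15 Å too long.

The new carbon-carbon bond remains, with a C5-C1 bond order of 0.33. The product has a C5-C1 separation of 1.54 Å at the product end of the path. The saddle point itself has C5-C1 of length 2.23 Å at the transition state. The guess of 2.35 Å for C5-C1 lay 0.12 Å too long. The potential was fitted to ωB97M-V/def2-TZVPD. The energy of the saddle point was lowered by three tenths of a kcal/mol, a shift fitted to DFT on steps of this kind.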